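Which bonds must be made and which broken in `CCOC(=O)[C:6]1=[CH:5][CH2:9][C:8](=[O:2])[C@@H:7]1C>>CCOC(=O)/[C:6]([CH:5]=[CH2:9])=[CH:7]\C.[C-:8]#[O+:2]`, read from left to right, and what sits at the reacting atoms?

As drawn, from left to right, this step is a cheletropic loss of carbon monoxide from a cyclic ketone to a diene.

C9-C8 and C7-C8 break, and no bond forms between two atoms that were apart. The reactant is a five-membered ring of C5, C6, C7, C8 and C9, with C5 and C6 joined by the ring's double bond and C8 bearing O2 as its ketone oxygen. C8 and O2 leave as carbon monoxide, with C8-O2 drawn double in the reactant and triple in the product, where C8 has a negative formal charge and O2 a positive one. C5-C6 drops to a single bond, while C9-C5 and C6-C7 each rise to a double bond. C6 carries the ethyl ester group. C7 carries a methyl group and one hydrogen and is a stereocentre in the reactant. C5 bears one hydrogen, and C9, with two, is the methylene end of the diene. In the diene, the ester group and the methyl group stand on the same side of C6-C7.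

The zero of every barrier is the reactant at its lowest located minimum; the level is B3LYP-D3(BJ)/def2-SVP throughout, and the kind of energy is electronic; a solvent model enters by single points alone, on the geometries optimised in the gas phase. The barrier of this step is 54.0 kcal/mol in a conductor-like polarizable continuum model of acetonitrile, 55.4 kcal/mol in the SMD (solvation model based on density) continuum model of acetonitrile, a shift of +1.4 kcal/mol with the change of model. Taking the 453 counted steps of the class together, the shifts centre on a median of +1.3 kcal/mol, with eight of ten inside +1.0 kcal/mol to +2.1 kcal/mol; this step is one of the counted; it lies within that span. When a further step of the class is taken up, to get the barrier in the SMD model of acetonitrile, add 1.3 kcal/mol to the one in the conductor-like model of acetonitrile; the margin on that is 0.8 kcal/mol, the span's greatest distance from the median; that margin is on the change of model alone; more than half of the median shift is margin here (0.8 kcal/mol of 1.3 kcal/mol): the direction carries to a further step, the size much less so. Taking this step as the case, 54.0 kcal/mol plus 1.3 kcal/mol is 55.3 kcal/mol, while the SMD model of acetonitrile gives 55.4 kcal/mol, a distance of 0.1 kcal/mol, inside the margin; without the 1.3 kcal/mol of the rule the gap is 1.4 kcal/mol.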